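The bonds to be made and broken are read off the labelled reaction `CN(C)C(N)[C:6](N)=[O:2].[H][H]>>CN(C)C(N)[CH:6](N)[OH:2]`. What changes in this step is this: a carbon-hydrogen bond forms, a hydrogen-oxygen bond forms, a hydrogen-hydrogen bond breaks and a carbon-oxygen double bond becomes a single bond; the class of this step holds steps that start from two molecules, taken from a public data set and computed anew, that share one pattern of such changes with it. Of a structure only the changing bonds, and which of them have an atom in common, decide on membership; 9 non-hydrogen atoms is the largest member's size. One reactant is an amide. Its carbonyl carbon C6 is bonded to three atoms: O2 through the double bond, the nitrogen of a primary amino group, and a neighbouring saturated carbon. That neighbour carries an amino group, a dimethylamino group and one hydrogen, and three nitrogen atoms therefore stand within two bonds of C6. O2 is terminal, bonded to C6 alone. The other reactant is dihydrogen, in which Ha and Hb are bonded to each other and to nothing else. Neither reactant carries a formal charge. Ha-Hb breaks, and both of its hydrogen atoms are taken up by the amide. C6-Hb forms at the carbon end of the carbonyl group, O2-Ha forms at the oxygen end, and C6-O2 drops to a single bond. At the saddle point the reacting atoms C6, O2, Ha and Hb form a ring of four atoms. In the product C6 is a saturated carbon with Hb as its new substituent, and O2 is a hydroxyl oxygen bearing Ha. In this class two molecules meet at the saddle point; level, geometries and harmonic frequencies: B3LYP-D3(BJ)/def2-SVP; ideal gases, 298.15 K, 1 atm each; barriers count from the separated molecules. A free energy of activation holds more than the electronic barrier: the changes in zero-point energy and thermal enthalpy, and the entropy change times minus the temperature. This step's barrier: 70.0 kcal/mol in electronic energy, 78.2 kcal/mol in free energy; the correction is +8.2 kcal/mol. The entropy term alone comes to +8.5 kcal/mol: at the saddle point two molecules move as one unit, and free motion has turned into vibration. The class is counted over 44 steps: their median correction is +8.9 kcal/mol, and four in five of them fall between +8.0 kcal/mol and +10.2 kcal/mol; the step told here lies inside that range. The rule to carry over: electronic barrier plus 8.9 kcal/mol gives the barrier in free energy, within 1.3 kcal/mol for at least four in five counted steps. Here: 70.0 kcal/mol plus 8.9 kcal/mol makes 78.9 kcal/mol, against 78.2 kcal/mol computed: 0.7 kcal/mol apart, inside the margin.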